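`[CH2:4]=[S+:7][O-:9].FC(F)(F)[C:2]#[CH:3]`

Start with the ring of five atoms in which the bonds change: C4, S7 and O9 come from `C=[S+][O-]`, and C2 and C3 come from `C#CC(F)(F)F`. Drawn whole, the step is `[CH2:4]=[S+:7][O-:9].FC(F)(F)[C:2]#[CH:3]>>FC(F)(F)[C:2]1=[CH:3][O:9][S:7][CH2:4]1`. The step drawn here, read from left to right, is a 1,3-dipolar cycloaddition of a sulfine (a thiocarbonyl oxide) to an alkyne.

Read the labels as a chemist reads a drawing. The chain of C4, S7 and O9 runs from a methylene end through sulfur to oxygen, so its two ends are a carbon and an oxygen. C2 and C3 are the two carbons of the triple bond: C2 carries the trifluoromethyl group and C3 carries the one hydrogen. Two bonds form. C4-C2 joins the methylene carbon to the carbon with the trifluoromethyl group, and O9-C3 joins the oxygen to the carbon with the hydrogen. The other way round, with C4 on C3 and O9 on C2, is a different step and is set aside here. The new ring holds one sulfur, one oxygen and three carbons, with S7 between C4 and O9. C4-S7, a double bond on the left of the drawing, drops to a single bond. C2-C3, a triple bond on the left, is a double bond in the ring.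

Now to the calculation. Unless something else is named, an energy here is an electronic energy at B3LYP-D3(BJ)/def2-SVP in the gas phase, and a barrier is counted from the complex of the two partners. Bond orders are Wiberg bond orders in the IAO basis.

Take the two pairs of atoms that have to join, C4 with C2 and O9 with C3. 3% into the stretch of the path in which the bonds change, the electronic energy at B3LYP-D3(BJ)/def2-SVP in the gas phase stands at 7.5 kcal/mol above the complex of the two partners; C4-C2 is 2.66 Å long (bond order 0.06), O9-C3 is 2.44 Å long (0.08).

How high is the barrier to closing this ring? The calculation finds a barrier in electronic energy above the complex of the two partners at B3LYP-D3(BJ)/def2-SVP in the gas phase that comes to 15.0 kcal/mol. Beside it stands a barrier in electronic energy above the complex of the two partners at ωB97M-V/def2-TZVP//B3LYP-D3(BJ)/def2-SVP in the gas phase that comes to 22.2 kcal/mol.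

Where on the path does the transition state lie? The transition state lies at 37% of the stretch of the path in which the bonds change. Judged by how far the bond changes have come, the transition state is early. The path runs in one stage.

Now take C4-C2 and O9-C3 once more. 76% into the stretch of the path in which the bonds change, the electronic energy at B3LYP-D3(BJ)/def2-SVP in the gas phase stands at 19.4 kcal/mol below the complex of the two partners; C4-C2 is 1.76 Å long (bond order 0.87), O9-C3 is 1.71 Å long (0.85). At 76% of that stretch the path is not yet at its end: the energy there lies 47.3 kcal/mol above the minimum at the product end of the path. The step has a reaction energy of -66.7 kcal/mol in electronic energy between the minima at the two ends of the path at B3LYP-D3(BJ)/def2-SVP in the gas phase. A basis as small as def2-SVP describes oxidised sulfur poorly. With the geometries unchanged, a better level, ωB97M-V/def2-TZVP, gives this step a reaction energy of -55.7 kcal/mol.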